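`CN(C)/[CH:5]=[CH:1]/COC/[CH:6]=[CH:3]/[CH:7]=[CH2:2]`

Two carbon-carbon bonds have to be made in this step: C2-C5 forms and C6-C1 forms. No bond is broken outright. In the drawn structures C2-C7 drops to a single bond, C3-C6 drops to a single bond, C5-C1 drops to a single bond, and C7-C3 rises to a double bond. All six reacting atoms belong to one chain, `CN(C)/[CH:5]=[CH:1]/COC/[CH:6]=[CH:3]/[CH:7]=[CH2:2]`. In it C6, C3, C7 and C2 make up a butadiene unit. C5 and C1 are the two carbons of an alkene, and C5 carries the dimethylamino group. A bridge of methylene, oxygen and methylene joins C1 to C6, so the reaction is intramolecular and closes two rings at once. The product `CN(C)[C@@H:5]1[CH2:2][CH:7]=[CH:3][C@@H:6]2COC[C@H:1]21` contains a six-membered carbon ring fused along C6-C1 to a five-membered ring that holds the oxygen. The calculation locates a saddle point of trans shape for this ring closure. The saddle point and the minima on both sides were optimised at B3LYP-D3(BJ)/def2-SVP in the gas phase. Every other level enters as a single point on those structures. How high is the barrier, and what does the reaction energy come to? As a convention, energies are given in electronic energy at B3LYP-D3(BJ)/def2-SVP in the gas phase, unless something else is named, and a barrier is counted from the reactant at its lowest located minimum. For the step the optimised structures yield a barrier of 26.5 kcal/mol in electronic energy above the reactant at its lowest located minimum at B3LYP-D3(BJ)/def2-SVP in the gas phase. The product side is reached with a -23.1 kcal/mol reaction energy in electronic energy between the separate, relaxed molecules of the two sides at B3LYP-D3(BJ)/def2-SVP in the gas phase. What does the barrier become once the dispersion term is left out? The single points then give a barrier of 30.6 kcal/mol in electronic energy above the reactant at its lowest located minimum at B3LYP/def2-SVP//B3LYP-D3(BJ)/def2-SVP in the gas phase, beside a -18.7 kcal/mol reaction energy in electronic energy between the separate, relaxed molecules of the two sides at B3LYP/def2-SVP//B3LYP-D3(BJ)/def2-SVP in the gas phase. As for the term itself, at B3LYP-D3(BJ)/def2-SVP, in electronic energy, the D3(BJ) dispersion term lowers the barrier, counted from the reactant at its lowest located minimum, by 4.2 kcal/mol. Which numbers belong to the remaining level? There the result is a barrier of 30.1 kcal/mol in electronic energy above the reactant at its lowest located minimum at ωB97X-D/6-311+G(d,p)//B3LYP-D3(BJ)/def2-SVP in the gas phase, and the reaction comes out with a -28.3 kcal/mol reaction energy in electronic energy between the separate, relaxed molecules of the two sides at ωB97X-D/6-311+G(d,p)//B3LYP-D3(BJ)/def2-SVP in the gas phase. Set against the level of the geometry, going from B3LYP-D3(BJ)/def2-SVP to ωB97X-D/6-311+G(d,p)//B3LYP-D3(BJ)/def2-SVP, in electronic energy in the gas phase, raises the barrier, counted from the reactant at its lowest located minimum, by 3.7 kcal/mol.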